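`COC(=O)[N-:6][N+:7](C)=[CH2:4].CN(C)[CH:3]=[CH2:9]`

Start with the bonds to be made, C4-C9 and N6-C3, and the two double bonds that become single, C4-N7 and C9-C3, all of them in this reaction: `COC(=O)[N-:6][N+:7](C)=[CH2:4].CN(C)[CH:3]=[CH2:9]>>COC(=O)[N:6]1[N:7](C)[CH2:4][CH2:9][C@@H:3]1N(C)C`. The step drawn here, read from left to right, is a 1,3-dipolar cycloaddition of an azomethine imine to an alkene.

What do you have on the left? One partner, `[CH2:4]=[N+:7](C)[N-:6]C(=O)OC`, offers a chain of three atoms: N6, N7 and C4. N6 carries the negative charge and a methoxycarbonyl group. N7 carries the positive charge and a methyl group, and C4 is a methylene end. The other partner, `[CH2:9]=[CH:3]N(C)C`, is an alkene. Its C3 carries a dimethylamino group and one hydrogen, and its C9 is a methylene end.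

And what do you have on the right? The product, `COC(=O)[N:6]1[C@@H:3](N(C)C)[CH2:9][CH2:4][N:7]1C`, is a neutral molecule with a saturated five-membered ring. Which atoms make up that ring? Going round, you meet N6, N7, C4, C9 and C3. The formal charges on N6 and N7 are gone. C4 and C9 are now ring methylene groups. C3 bears the dimethylamino group, its hydrogen, N6 and C9, and it is a stereocentre, drawn as one configuration.

All energies are electronic energies in the gas phase; reaction energies are differences between the separate, relaxed molecules of the two sides; the two levels differ in how the energy is computed, not in the structures: the geometries are those of B3LYP-D3(BJ)/def2-SVP. For this step the calculation gives a reaction energy of -43.9 kcal/mol at M06-2X/def2-TZVP and of -47.1 kcal/mol at ωB97M-V/def2-TZVP; that is a shift of -3.2 kcal/mol. For this class (238 counted steps), the same change of level shifts the reaction energy by -2.9 kcal/mol in the median, by -3.4 kcal/mol to -2.3 kcal/mol in eight of ten; among those counted, this step lies inside that span. On a further step of the class, the class's rule gives that step's reaction energy at ωB97M-V/def2-TZVP as the one at M06-2X/def2-TZVP less 2.9 kcal/mol, usually to within 0.6 kcal/mol (how far that span reaches from its median); such a margin covers the move from one level to the other and says nothing of the error left at the second. Applied to this step, the rule turns -43.9 kcal/mol into -46.8 kcal/mol (less 2.9 kcal/mol); the calculation at ωB97M-V/def2-TZVP has -47.1 kcal/mol, 0.3 kcal/mol away, inside the margin.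

How often such an estimate holds was counted on some computed cases of the class; for further cases it may hold less often.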